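In the reactant `CO[C:2](=[CH2:1])[O:8][CH2:6]/[CH:9]=[CH:5]/C(C)=O` the carbon C2 carries a methoxy group, the terminal methylene C1 and the oxygen O8. O8 is joined through the methylene C6 to the alkene C9-C5, and C5 bears an acetyl group. The product `CO[C:2]([CH2:1][C@H:5](C(C)=O)[CH:9]=[CH2:6])=[O:8]` shows what has to happen. The bond C1-C5 forms and O8-C6 breaks. C2-O8 rises to a double bond, as does C6-C9, whereas C1-C2 drops to a single bond, as does C9-C5. At the transition state the reacting atoms form a ring of six atoms in a chair shape, with the acetyl carbonyl s-cis to the reacting double bond C9-C5.

The forecaster reasoned that the methoxy group on C2 would push electron density toward C1 and would support the carbonyl developing at C2-O8. It reasoned that the acetyl group would draw electron density away from C5, so that the barrier should sink below that of the unsubstituted parent rearrangement. The forecaster thought that the conjugation given up by the acetyl group would offset part of this gain. For the reaction energy, the forecaster argued that an ester carbonyl and a new carbon-carbon bond in exchange for the ketene acetal double bond should release energy, and it reasoned that the lost enone conjugation would take some of that back.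

For all energies that come next, the level is ωB97M-V/def2-TZVP//B3LYP-D3(BJ)/def2-SVP in the gas phase and the energies are given in electronic energy, unless something else is named; a barrier is counted from the reactant at its lowest located minimum. The saddle point stands for a 25.8 kcal/mol barrier in electronic energy above the reactant at its lowest located minimum at ωB97M-V/def2-TZVP//B3LYP-D3(BJ)/def2-SVP in the gas phase. Concerning this height, the blind forecast of 24.0 kcal/mol for the barrier in electronic energy above the reactant at its lowest located minimum at ωB97M-V/def2-TZVP//B3LYP-D3(BJ)/def2-SVP in the gas phase came out 1.8 kcal/mol too low, which counts as a hit. The two sides of the step are separated by a reaction energy in electronic energy between the separate, relaxed molecules of the two sides at ωB97M-V/def2-TZVP//B3LYP-D3(BJ)/def2-SVP in the gas phase that comes to -35.7 kcal/mol. The blind forecast of -19.0 kcal/mol for the reaction energy in electronic energy between the separate, relaxed molecules of the two sides at ωB97M-V/def2-TZVP//B3LYP-D3(BJ)/def2-SVP in the gas phase came out 16.7 kcal/mol too high.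

The same saddle point can be quoted in other kinds of energy. With vibrations at rest included, the calculation has a 24.4 kcal/mol barrier in electronic energy with zero-point energy above the reactant at its lowest located minimum at ωB97M-V/def2-TZVP//B3LYP-D3(BJ)/def2-SVP in the gas phase. Thermal terms lead to a 24.1 kcal/mol barrier in enthalpy above the reactant at its lowest located minimum at ωB97M-V/def2-TZVP//B3LYP-D3(BJ)/def2-SVP in the gas phase. The next kind is a 25.4 kcal/mol barrier in free energy (harmonic, 1 atm) above the reactant at its lowest located minimum at ωB97M-V/def2-TZVP//B3LYP-D3(BJ)/def2-SVP in the gas phase. Another treatment of the soft vibrations yields a 24.8 kcal/mol barrier in free energy (low modes after Grimme, 1 atm) above the reactant at its lowest located minimum at ωB97M-V/def2-TZVP//B3LYP-D3(BJ)/def2-SVP in the gas phase. The standard state of a free energy for dissolved species refers every species to unit molar concentration and not to unit pressure. In that state the step has a 24.8 kcal/mol barrier in free energy (low modes after Grimme, 1 M) above the reactant at its lowest located minimum at ωB97M-V/def2-TZVP//B3LYP-D3(BJ)/def2-SVP in the gas phase.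

Turning to other levels, on the geometries optimised at B3LYP-D3(BJ)/def2-SVP, the saddle point's and those of the minima on both sides, the barrier in electronic energy above the reactant at its lowest located minimum in the gas phase comes to 20.4 kcal/mol at B3LYP-D3(BJ)/def2-SVP, 18.3 kcal/mol at B3LYP-D3(BJ)/6-31G(d), 24.9 kcal/mol at ωB97X-D/6-311+G(d,p), 25.9 kcal/mol at ωB97X-D/def2-TZVP and 25.8 kcal/mol at ωB97M-V/def2-TZVP. Against the geometry's own level, going from B3LYP-D3(BJ)/def2-SVP to ωB97X-D/def2-TZVP//B3LYP-D3(BJ)/def2-SVP, in electronic energy in the gas phase, raises the barrier, counted from the reactant at its lowest located minimum, by 5.5 kcal/mol. As for a polar medium, going from the gas phase to the SMD (solvation model based on density) continuum model of acetonitrile at B3LYP-D3(BJ)/def2-SVP, in electronic energy, moves the barrier, counted from the reactant at its lowest located minimum, by 0.1 kcal/mol, which counts as about the same. For the other solvent, going from the gas phase to the SMD (solvation model based on density) continuum model of toluene at B3LYP-D3(BJ)/def2-SVP, in electronic energy, moves the barrier, counted from the reactant at its lowest located minimum, by 0.2 kcal/mol, which counts as about the same.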